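`C/[N:6]=[C:5](\C)[O:4][c:8]1ccc(-c2ccco2)cc1`

The forecaster reasoned from the drawing alone that an aryl group would move from oxygen to nitrogen, with N6 attacking the ipso carbon C8 and the bond from C8 to O4 giving way.

Check that against the drawing yourself. With the atoms labelled, you can write the step as `C/[N:6]=[C:5](\C)[O:4][c:8]1ccc(-c2ccco2)cc1>>C[N:6]([C:5](C)=[O:4])[c:8]1ccc(-c2ccco2)cc1`. In the reactant, C8 belongs to a benzene ring and is bonded to O4. O4 is bonded to C5, and C5 carries a methyl group and a double bond to N6, which bears the other methyl group. Para to C8, the ring carries a furyl group. On going to the product, C8-N6 forms and C8-O4 breaks. O4-C5 rises to a double bond and C5-N6 drops to a single bond, so the product is an amide.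

What kind of step did the forecaster see in this? The forecaster reasoned that it was a nucleophilic aromatic substitution inside one molecule. C8 would become pseudo-tetrahedral on the way, and the ring would take on the character of an anionic addition intermediate.

How high should the barrier be, then? The forecaster thought the furyl group would donate electrons toward the ring and would disfavour negative charge at the ipso position. The forecaster reasoned that the ring had no activating group, so the barrier should be of the order of an uncatalysed thermal aryl shift.

And what about the two bonds on C8? The forecaster assumed that one carbon was exchanging two heteroatom partners of similar size. The two partial bonds should therefore be nearly equal, with the aryl carbon roughly midway between O4 and N6. The forecaster concluded that the transition state would be central.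

Now you can put all of this beside the calculation. Keep one convention in mind from here on: barriers are counted from the minimum at the reactant end of the path; unless something else is named they are given in electronic energy, in the gas phase, at ωB97X-D/def2-SVP//B3LYP-D3(BJ)/def2-SVP.

How high is the climb? With the saddle point and the minima on both sides kept as optimised at B3LYP-D3(BJ)/def2-SVP, the barrier in electronic energy above the minimum at the reactant end of the path in the gas phase comes to 40.1 kcal/mol at B3LYP-D3(BJ)/def2-SVP, 39.9 kcal/mol at B3LYP-D3(BJ)/def2-TZVP, 42.7 kcal/mol at M06-2X/6-311+G(d,p), 40.3 kcal/mol at ωB97X-D/6-311+G(d,p) and 40.5 kcal/mol at ωB97X-D/def2-SVP. The blind forecast of 41.0 kcal/mol for the barrier in electronic energy above the minimum at the reactant end of the path at ωB97X-D/def2-SVP//B3LYP-D3(BJ)/def2-SVP in the gas phase was 0.5 kcal/mol too high, which counts as a hit.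

What about the two ends of the path? The step as a whole comes with a reaction energy of -20.2 kcal/mol in electronic energy between the minima at the two ends of the path at ωB97X-D/def2-SVP//B3LYP-D3(BJ)/def2-SVP in the gas phase.

Next, put a surrounding medium around the molecule. Going from the gas phase to a conductor-like polarizable continuum model of toluene at B3LYP-D3(BJ)/def2-SVP, in electronic energy, lowers the barrier, counted from the reactant at its lowest located minimum, by 1.6 kcal/mol. With the other solvent, going from the gas phase to a conductor-like polarizable continuum model of acetonitrile at B3LYP-D3(BJ)/def2-SVP, in electronic energy, lowers the barrier, counted from the reactant at its lowest located minimum, by 3.1 kcal/mol.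

What happens between the two ends of the path? Along the path the bonds change in one stage.

Now go to the geometry, and start with the new bond. The finished amide has C8-N6 measuring 1.42 Å at the product end of the path. The optimised saddle point has C8-N6 measuring 1.81 Å at the transition state. The forecast of 1.95 Å for C8-N6 was 0.14 Å too long, which counts as a hit.

Turn to the bond that breaks. The reactant has C8-O4 measuring 1.38 Å at the reactant end of the path, and the saddle point has C8-O4 measuring 1.69 Å at the transition state. On the carbon-oxygen distance, the forecast of 1.95 Å for C8-O4 was 0.26 Å too long.

Lengths are one measure, and the electrons give you another. For what follows, by bond order is meant the Wiberg bond order in the IAO basis, by charge the IAO charge, at B3LYP-D3(BJ)/def2-SVP. Around C8 the structure carries a C8-N6 bond order of 0.52 at the transition state and a C8-O4 bond order of 0.59. Around C5 you find an O4-C5 bond order of 1.26 and a C5-N6 bond order of 1.56.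

What do the two heteroatoms carry? The nitrogen starts with a charge of -0.33 e on N6 at the reactant end of the path and then shows a charge of -0.22 e on N6 at the transition state. For the oxygen, the pair is a charge of -0.32 e on O4 at the reactant end of the path and a charge of -0.39 e on O4 at the transition state.

How far have the bonds on C8 come at the saddle point? C8-N6 has made 50% of its change in bond order, and C8-O4 has made 41% of its change in bond order. On average the two forming and breaking bonds stand at 45% of their change in bond order, with a synchronicity of 0.89 at the transition state. As to the look of the saddle point, the blind forecast that the transition state would be central holds: this is a central transition state.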